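Look first at what sits on the reacting atoms. In `Clc1ccccc1[C@H:6]1[CH:5]=[CH:3][CH:4]=[CH:8]1` the ring carbon C6 is the one saturated member of a five-membered ring. It carries two things outside the ring: the hydrogen H6 and a phenyl group with a chlorine next to the point of attachment. On either side of C6 stand C5 and C8, the two ends of the diene that runs through C3 and C4. What has to happen to reach `Clc1ccccc1[C:6]1=[CH:5][CH:3]=[CH:4][CH2:8]1`? H6-C6 breaks and H6-C8 forms. C6-C5 rises to a double bond, C5-C3 drops to a single bond, C3-C4 rises to a double bond and C4-C8 drops to a single bond. C8 is now the saturated carbon, and C6, still bearing the aryl group, has joined the diene.

How high would you put the climb from the drawing alone? The forecaster reasoned that the hydrogen passes from one carbon to the other in a single event involving six electrons. It thought that the ring keeps the two carbons close, so the barrier should stay below that of an open-chain analogue. It expected some cost from a hydrogen bridging two carbons and from C8 beginning to pyramidalise. For the reaction energy, the forecaster argued that the aryl group is cut off from the diene in the reactant and would conjugate with it in the product. It expected the product to be the more stable isomer, and it thought that the neighbouring chlorine would twist the aryl ring and limit that gain.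

Now you need an energy, and with it a convention: what follows is electronic energy at ωB97M-V/def2-TZVP on geometries from B3LYP-D3(BJ)/def2-SVP in the gas phase wherever nothing else is named, with each barrier counted from the reactant at its lowest located minimum. For the saddle point the calculation finds a 24.3 kcal/mol barrier in electronic energy above the reactant at its lowest located minimum at ωB97M-V/def2-TZVP//B3LYP-D3(BJ)/def2-SVP in the gas phase. On the height of the climb, the blind forecast of 24.0 kcal/mol for the barrier in electronic energy above the reactant at its lowest located minimum at ωB97M-V/def2-TZVP//B3LYP-D3(BJ)/def2-SVP in the gas phase came out 0.3 kcal/mol too low, which counts as a hit. The blind forecast of -3.0 kcal/mol for the reaction energy in electronic energy between the separate, relaxed molecules of the two sides at ωB97M-V/def2-TZVP//B3LYP-D3(BJ)/def2-SVP in the gas phase came out 0.6 kcal/mol too low, which counts as a hit.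

Is that number the barrier? It is one of several. Counting from the other starting point, you obtain a 24.3 kcal/mol barrier in electronic energy above the minimum at the reactant end of the path at ωB97M-V/def2-TZVP//B3LYP-D3(BJ)/def2-SVP in the gas phase. Next, change the kind of energy step by step. With the vibrational ground level included, going from electronic energy to electronic energy with zero-point energy at B3LYP-D3(BJ)/def2-SVP in the gas phase lowers the barrier, counted from the reactant at its lowest located minimum, by 2.3 kcal/mol. One step on, going from electronic energy to enthalpy at B3LYP-D3(BJ)/def2-SVP in the gas phase lowers the barrier, counted from the reactant at its lowest located minimum, by 2.5 kcal/mol. The free energy of activation is the difference in free energy between saddle point and reactant, the quantity that enters a rate expression. In its harmonic form you have a 22.5 kcal/mol barrier in free energy (harmonic, 1 atm) above the reactant at its lowest located minimum at ωB97M-V/def2-TZVP//B3LYP-D3(BJ)/def2-SVP in the gas phase. What does the standard state do here? The answer is a 22.5 kcal/mol barrier in free energy (harmonic, 1 M) above the reactant at its lowest located minimum at ωB97M-V/def2-TZVP//B3LYP-D3(BJ)/def2-SVP in the gas phase. Treat the low modes differently and the result is a 22.3 kcal/mol barrier in free energy (low modes after Grimme, 1 atm) above the reactant at its lowest located minimum at ωB97M-V/def2-TZVP//B3LYP-D3(BJ)/def2-SVP in the gas phase.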